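Let us draw the chain on the board and simply read it. The starting structure is `[H]/[N:8]=[CH:3]/[N:7]=[CH2:9]`. At one end sits N8, an imine nitrogen that carries a hydrogen. It is doubly bonded to C3, which has one hydrogen of its own. C3 is singly bonded to N7, and N7 is doubly bonded to the methylene carbon C9. Four heavy atoms in a row, two double bonds, a hydrogen on the central carbon.

We can see two things this skeleton can do. On path 1 the ends of the chain meet: C9-N8 forms, and the drawn product `[CH:3]1=[N:7][CH2:9][NH:8]1` is a ring of four atoms. Within it C9-N7 drops to a single bond, C3-N7 rises to a double bond, and C3-N8 drops to a single bond. On path 2 the skeleton stays open and a hydrogen moves to the neighbouring atom: C3-H3 breaks and N7-H3 forms. The drawn product `[H]/N=[C-:3]/[NH+:7]=[CH2:9]` has a formal negative charge on C3 and a formal positive charge on N7.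

What would one say from the drawing alone? The forecaster reasoned that the lone pair on the terminal nitrogen would give the closure the character of a nucleophilic attack on the methylene carbon. It reasoned that this carbon should accept such an attack readily. The small unsaturated ring was expected to add to the cost of both the product and the transition structure. For the hydrogen shift, the forecaster pictured a tight arrangement of three centres with poor overlap. It thought that the charge-separated product would make the whole path costly, and that the transition structure would inherit that cost. The forecaster expected that the ring closure would have the lower barrier by a clear margin.

Before we write an energy on the board, our convention: what follows is electronic energy at ωB97M-V/def2-TZVP on geometries from B3LYP-D3(BJ)/def2-SVP in the gas phase wherever nothing else is named, with each barrier counted from the minimum at the reactant end of the path. On the ranking of the two, the blind forecast that path 1 would have the lower barrier holds: the barrier in electronic energy above the minimum at the reactant end of the path at ωB97M-V/def2-TZVP//B3LYP-D3(BJ)/def2-SVP in the gas phase on path 1, 36.7 kcal/mol, is lower than that on path 2, 81.5 kcal/mol. The blind forecast of 20.0 kcal/mol for the gap by which path 1 would lie below the other, both barriers taken in electronic energy above the minimum at the reactant end of the path at ωB97M-V/def2-TZVP//B3LYP-D3(BJ)/def2-SVP in the gas phase, came out 24.8 kcal/mol too small.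

Now we walk to each saddle point, and we need one more convention: by bond order is meant the Wiberg bond order in the IAO basis, by charge the IAO charge, at B3LYP-D3(BJ)/def2-SVP. On path 1 the reacting atoms form a ring of four atoms, and there C9-N8 has covered 54% of the way to its product bond order at the transition state of path 1. At the ends of the closing bond we find C9 with a charge of 0.03 e and N8 with a charge of -0.45 e. As to its place along the path, the transition state of path 1 is central.

Turning to the hydrogen shift, N7-H3 has covered 57% of the way to its product bond order at the transition state of path 2, and C3-H3 has covered 65% of the way to its product bond order. The three atoms involved are C3 with a charge of 0.06 e, H3 with a charge of 0.24 e and N7 with a charge of -0.17 e. In the calculation, the transition state of path 2 is late.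

What do the product ends look like? Computed between the minima, the reaction energy in electronic energy between the minima at the two ends of the path at ωB97M-V/def2-TZVP//B3LYP-D3(BJ)/def2-SVP in the gas phase on path 2, 49.8 kcal/mol, is higher than that on path 1, 9.9 kcal/mol.

How do the barriers look at the level of the geometries? There the closure has a barrier on path 1 of 37.2 kcal/mol in electronic energy above the minimum at the reactant end of the path at B3LYP-D3(BJ)/def2-SVP in the gas phase. The shift has a barrier on path 2 of 75.1 kcal/mol in electronic energy above the minimum at the reactant end of the path at B3LYP-D3(BJ)/def2-SVP in the gas phase.

Back at our main convention, the barrier in electronic energy above the minimum at the reactant end of the path at ωB97M-V/def2-TZVP//B3LYP-D3(BJ)/def2-SVP in the gas phase of path 2 lies 44.8 kcal/mol above that of path 1. We write the verdict at the bottom of the board: path 1 is favoured over path 2, of the paths computed.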